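`[C-:8]#[O+:1].C=N[C:7](=C)[NH:5]C`

C8-C7, N5-C8 and N5-C7 are the bonds at stake in `[C-:8]#[O+:1].C=N[C:7](=C)[NH:5]C>>C=N[C:7](=C)[C:8](=[O:1])[NH:5]C`. The class of this step gathers steps that start from two molecules, drawn from a public data set and recomputed alike, in each of which, as here, a carbon-carbon bond forms, a carbon-nitrogen bond forms, a carbon-nitrogen bond breaks and a carbon-oxygen triple bond becomes a double bond. The class takes in which changing bonds share an atom and leaves out all else in a structure; in size the members go up to 10 non-hydrogen atoms. One partner is carbon monoxide: C8 carries a formal negative charge, O1 a formal positive charge, and a triple bond joins them. C8 has no other neighbour. The other partner is a small open-chain molecule with no ring and no formal charge as drawn. Its centre is C7, which carries three things: a methylene end on a carbon-carbon double bond, a nitrogen that is itself double-bonded to a methylene carbon, and N5. N5 is an amine nitrogen with one hydrogen and one methyl group besides its bond to C7. The job is to set the carbon of carbon monoxide between C7 and N5. C8-C7 forms, N5-C8 forms and N5-C7 breaks, all in the same step, and C8-O1 becomes a double bond. At the saddle point three of the four labelled atoms form a ring, and the other labelled atom lies outside it. What is new in the product is an amide: C8 bears O1 as a carbonyl oxygen, with C7 on one side and N5 on the other, and C7 now bears C8 in place of N5. Gas phase, electronic energies, barriers from the separated molecules; the geometries come from B3LYP-D3(BJ)/def2-SVP. The barrier of this step: 71.3 kcal/mol at B3LYP-D3(BJ)/def2-SVP; 80.3 kcal/mol at ωB97M-V/def2-TZVP; the move, +9.0 kcal/mol. For that change the class's median is +8.7 kcal/mol over 68 steps computed alike; eight of ten lie between +6.4 kcal/mol and +11.5 kcal/mol; this step lies inside that span. For a next step computed alike expect the barrier at ωB97M-V/def2-TZVP within 2.8 kcal/mol of its barrier at B3LYP-D3(BJ)/def2-SVP plus the class's median: of the steps counted, eight of ten or more bear that out. With nothing added this step's barriers at B3LYP-D3(BJ)/def2-SVP and at ωB97M-V/def2-TZVP lie 9.0 kcal/mol apart; the class's median added gives a sum of 80.0 kcal/mol, 0.3 kcal/mol away: within the allowance. This step is itself among the 68 steps counted.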